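`CN=[C:7]=[N:6]C.O=[N+]([O-])c1cccc([C:9](=[O:5])[OH:2])c1`

The central carbon C7 of `CN=[C:7]=[N:6]C` carries two doubly bonded nitrogens, N6 among them, and each of these nitrogens bears a methyl group. In `[O:5]=[C:9]([OH:2])c1cccc([N+](=O)[O-])c1` the carboxyl carbon C9 holds the doubly bonded O5 and the hydroxyl oxygen O2 with its H2, and a nitro group stands on the ring meta to the carboxyl group. The reaction as drawn is `CN=[C:7]=[N:6]C.O=[N+]([O-])c1cccc([C:9](=[O:5])[OH:2])c1>>C/N=[C:7](/[NH:6]C)[O:5][C:9](c1cccc([N+](=O)[O-])c1)=[O:2]`. N6-H2 and C7-O5 form and O2-H2 breaks, while C9-O2 rises to a double bond and both O5-C9 and N6-C7 drop to single bonds. As drawn, from left to right, this step is an addition of a carboxylic acid to a carbodiimide over a ring of six, giving the O-acylisourea.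

The forecaster reasoned that the proton shift and the oxygen attack would be intrinsically costly with no second acid molecule to relay the proton. It expected the nitro group to make H2 more acidic and so to lower the barrier somewhat. The forecaster thought the methyl groups would keep C7 electrophilic and N6 reasonably basic. The forecaster concluded that the help of these substituents would be partial. The forecaster reasoned that trading a carbon-nitrogen pi bond and an oxygen-hydrogen bond for a carbon-oxygen sigma bond and a nitrogen-hydrogen bond would be a favorable exchange. It expected relief of the cumulated double bonds to add to that, and it thought the reactive product would give some of it back. The forecaster concluded that the step would release energy.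

How high the saddle point stands is a question with several correct answers, and the convention comes first. Barriers are counted from the separated molecules; unless something else is named they are given in electronic energy, in the gas phase, at ωB97M-V/def2-TZVP//B3LYP-D3(BJ)/def2-SVP. The saddle point stands at a barrier of 3.6 kcal/mol in electronic energy above the separated molecules at ωB97M-V/def2-TZVP//B3LYP-D3(BJ)/def2-SVP in the gas phase. The blind forecast of 27.0 kcal/mol for the barrier in electronic energy above the separated molecules at ωB97M-V/def2-TZVP//B3LYP-D3(BJ)/def2-SVP in the gas phase was 23.4 kcal/mol too high.

Zero-point energy is the next term, and the calculation has a barrier of 3.1 kcal/mol in electronic energy with zero-point energy above the separated molecules at ωB97M-V/def2-TZVP//B3LYP-D3(BJ)/def2-SVP in the gas phase. Enthalpy comes with a barrier of 2.8 kcal/mol in enthalpy above the separated molecules at ωB97M-V/def2-TZVP//B3LYP-D3(BJ)/def2-SVP in the gas phase. The step to free energy brings a barrier of 14.4 kcal/mol in free energy (harmonic, 1 atm) above the separated molecules at ωB97M-V/def2-TZVP//B3LYP-D3(BJ)/def2-SVP in the gas phase. The treatment of low modes after Grimme places each vibration's entropy between that of a harmonic oscillator and that of a free rotor, closer to the rotor the softer the vibration, and it leaves zero-point energy and enthalpy harmonic. That treatment yields a barrier of 15.9 kcal/mol in free energy (low modes after Grimme, 1 atm) above the separated molecules at ωB97M-V/def2-TZVP//B3LYP-D3(BJ)/def2-SVP in the gas phase. The change of standard state gives a barrier of 12.5 kcal/mol in free energy (harmonic, 1 M) above the separated molecules at ωB97M-V/def2-TZVP//B3LYP-D3(BJ)/def2-SVP in the gas phase. With the Grimme treatment the same change gives a barrier of 14.0 kcal/mol in free energy (low modes after Grimme, 1 M) above the separated molecules at ωB97M-V/def2-TZVP//B3LYP-D3(BJ)/def2-SVP in the gas phase.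

The count may also start from the complex of the two partners, the minimum at the reactant end of the path. From that zero the calculation has a barrier of 14.6 kcal/mol in electronic energy above the complex of the two partners at ωB97M-V/def2-TZVP//B3LYP-D3(BJ)/def2-SVP in the gas phase. The same start gives a barrier of 15.3 kcal/mol in free energy (harmonic, 1 M) above the complex of the two partners at ωB97M-V/def2-TZVP//B3LYP-D3(BJ)/def2-SVP in the gas phase. Counted from the complex of the two partners the barrier in electronic energy at B3LYP-D3(BJ)/def2-SVP in the gas phase is 15.2 kcal/mol higher than counted from the separated molecules. The depth of the complex is no sharp number here: in a double-zeta basis close partners borrow each other's basis functions, and that lowers both the complex and the transition state by a few kcal/mol against the separated molecules.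

The step ends at a reaction energy of -7.5 kcal/mol in electronic energy between the minima at the two ends of the path at ωB97M-V/def2-TZVP//B3LYP-D3(BJ)/def2-SVP in the gas phase. The geometry calculation shows a reaction energy of -5.5 kcal/mol in electronic energy between the minima at the two ends of the path at B3LYP-D3(BJ)/def2-SVP in the gas phase. The two sides come to a reaction energy of -18.5 kcal/mol in electronic energy between the separate, relaxed molecules of the two sides at ωB97M-V/def2-TZVP//B3LYP-D3(BJ)/def2-SVP in the gas phase. The blind forecast of -14.0 kcal/mol for the reaction energy in electronic energy between the separate, relaxed molecules of the two sides at ωB97M-V/def2-TZVP//B3LYP-D3(BJ)/def2-SVP in the gas phase was 4.5 kcal/mol too high.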